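Start with what hangs on the reacting carbons. In `O=[CH:3][CH2:8]O` the aldehyde carbon C3 carries its oxygen and a hydrogen, and its neighbour C8 is a methylene that bears a hydroxyl group. In `N/[CH:9]=[CH:6]/N` the two alkene carbons, C9 and C6, each carry an amino group, placed trans across the double bond. The product `N[C@H:9]([CH:3]=O)[C@H:6](N)[CH2:8]O` has the alkene carbons sitting between the two halves of the aldehyde. C3-C9 forms, C8-C6 forms, and C8-C3 breaks. C6-C9 drops to a single bond. The whole change is written `O=[CH:3][CH2:8]O.N/[CH:9]=[CH:6]/N>>N[C@H:9]([CH:3]=O)[C@H:6](N)[CH2:8]O`, and at the transition state the four reacting carbons make a ring of four atoms.

What would one expect from these drawings alone? The forecaster reasoned that a four-centre exchange with all bonds changing at once should be unfavourable. It reasoned that the two amino groups should make the alkene carbons nucleophilic, and that C3 should be the electrophilic site. The forecaster pictured C9 attacking C3 as the opening event, with charge separation expected to develop from it. Only then, the forecaster thought, would C8-C3 weaken and let go of C8, which should then settle on C6. The forecaster concluded that the path would run in two stages, an addition followed by a carbon shift. It reasoned that a transition state carrying a partly made bond and a stretched bond in a four-membered array, with unassisted charge separation, should cost a high barrier. In the forecaster's view the transition state should lie midway.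

Now to the computed path, with two conventions up front: barriers are counted from the complex of the two partners; unless something else is named they are given in electronic energy, in the gas phase, at B3LYP-D3(BJ)/def2-SVP, and bond orders are Wiberg bond orders in the IAO basis.

On the way up, the contact to watch is the one between the aldehyde carbon and its alkene partner, set against the bond that joins the two aldehyde carbons: 26% into the stretch of the path in which the bonds change, the electronic energy at B3LYP-D3(BJ)/def2-SVP in the gas phase stands at 32.0 kcal/mol above the complex of the two partners; C8-C6 is 2.56 Å long (bond order 0.01), C3-C9 is 1.87 Å long (0.44), C8-C3 is 1.66 Å long (0.88).

Where is the top? The transition state comes at 51% of the stretch of the path in which the bonds change. On its position, the blind forecast that the transition state would be central holds: judged by how far the bond changes have come, the transition state is central. The climb to it comes out as a 50.8 kcal/mol barrier in electronic energy above the complex of the two partners at B3LYP-D3(BJ)/def2-SVP in the gas phase. Single points on the same geometries give a 52.3 kcal/mol barrier in electronic energy above the complex of the two partners at ωB97M-V/def2-TZVP//B3LYP-D3(BJ)/def2-SVP in the gas phase. For the height, the blind forecast of 55.0 kcal/mol for the barrier in electronic energy above the complex of the two partners at B3LYP-D3(BJ)/def2-SVP in the gas phase came out 4.2 kcal/mol too high.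

Past the top, look at where the hydroxymethyl carbon stands between its old partner and its new one: 76% into the stretch of the path in which the bonds change, the electronic energy at B3LYP-D3(BJ)/def2-SVP in the gas phase stands at 37.5 kcal/mol above the complex of the two partners; C8-C6 is 2.12 Å long (bond order 0.61), C3-C9 is 1.53 Å long (0.92), C8-C3 is 2.28 Å long (0.14).

Do the bonds change one by one? Along the path C3-C9 changes before C8-C6. Regarding the other pair of bonds, the blind forecast that C3-C9 would change before C8-C3 along the path holds: along the path C3-C9 changes before C8-C3. That leaves the shape of the path as a whole. The forecast that the path would run in two stages does not hold: the path runs in one stage.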